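Student: What happens to the loss of carbon dioxide from `CC[C@@:9]1(C2CC2)[CH2:5][C:6](=O)[O:3]1` when the cyclopropyl group on C9 is replaced by a 2-fluorophenyl group?

Tutor: Start with what stays the same, as that is most of what you can see in the drawings. Both reactants hold a four-membered ring with a ring oxygen and a carbonyl group. The atoms of that ring are C9, C5, C6 and O3, and an ethyl group sits on C9 in both. The reaction is also the same in both. In one step, C5-C6 breaks and C9-O3 breaks. C5-C9 rises to a double bond, and O3-C6 rises to a double bond. The ring thus falls apart into two molecules, carbon dioxide and an alkene with a methylene end at C5.

Now the change. The cyclopropyl group of `CC[C@@:9]1(C2CC2)[CH2:5][C:6](=O)[O:3]1` gives way to the 2-fluorophenyl group of `CC[C@@:9]1(c2ccccc2F)[CH2:5][C:6](=O)[O:3]1`, a six-membered ring with fluorine on the carbon next to the point of attachment. Either group is bonded directly to C9, an atom that loses one bond and takes part in the new double bond. The change therefore sits on a reacting atom, and C5, C6 and O3 carry the same groups in both reactants.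

That leaves some open questions. What happens to the barrier? At each transition state, how do the two breaking bonds stand relative to each other? Where does each reaction end?

Take the barrier. Energies are given in electronic energy at ωB97M-V/def2-TZVP//B3LYP-D3(BJ)/def2-SVP in the gas phase, unless something else is named, and a barrier is counted from the reactant at its lowest located minimum. Going through the swap on C9, going from the cyclopropyl member to the 2-fluorophenyl member raises the barrier in electronic energy above the reactant at its lowest located minimum at ωB97M-V/def2-TZVP//B3LYP-D3(BJ)/def2-SVP in the gas phase by 5.1 kcal/mol, from 35.6 kcal/mol to 40.7 kcal/mol.

Next, look inside each transition state. By bond order is meant the Wiberg bond order in the IAO basis, at B3LYP-D3(BJ)/def2-SVP. The group stands on C9. The bond to ask about is therefore C9-O3, and then C5-C6, whose atom C5 is bonded to C9. Which of these has come further in each member? For the cyclopropyl group, at the transition state of the cyclopropyl member, C9-O3 is further along than C5-C6. Turning to the other group, C9-O3 is further along than C5-C6 at the transition state of the 2-fluorophenyl member. Set side by side, the two members are about the same in the mean share of their change in bond order that the two breaking bonds have made, the share of its change in bond order that C5-C6 has made, the share of its change in bond order that C9-O3 has made and the synchronicity, all at the transition state. And where does the saddle point stand along the path? Here, the transition state is central in both members.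

Now the end of the step, with `C=C(CC)C1CC1` and `C=C(CC)c1ccccc1F` each formed beside carbon dioxide. The reaction energy in electronic energy between the separate, relaxed molecules of the two sides at ωB97M-V/def2-TZVP//B3LYP-D3(BJ)/def2-SVP in the gas phase for the 2-fluorophenyl member, -5.0 kcal/mol, is lower than that for the cyclopropyl member, -3.9 kcal/mol.

A second view of the two barriers is this: the barrier in electronic energy above the reactant at its lowest located minimum at B3LYP-D3(BJ)/def2-SVP in the gas phase for the 2-fluorophenyl member, 35.1 kcal/mol, is higher than that for the cyclopropyl member, 31.4 kcal/mol.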